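Let us start with what is drawn on the board. The anion `O=[C:6](C(F)(F)F)[O-:2]` carries its formal negative charge on O2, and O2 sits on the carboxyl carbon C6, which bears a trifluoromethyl group. The bromide `C[CH:7](C)[Br:1]` has Br1 on C7, and C7 carries two methyl groups and one hydrogen. To reach `C[CH:7](C)[O:2][C:6](=O)C(F)(F)F` and `[Br-:1]`, O2-C7 forms and C7-Br1 breaks, in the same step.

What would one say with the structures alone? The forecaster reasoned that the trifluoromethyl group spreads the charge of the carboxylate and makes O2 a poor nucleophile. It reasoned that the two methyl groups on C7 would hamper the approach from the side opposite Br1. Bromide was thought to leave easily, so the forecaster expected the hurdle to lie in the approach of O2 to C7. For the reaction energy, the forecaster argued that the new carbon-oxygen bond should outweigh the carbon-bromine bond given up, and that the exchange of one anion for the other would cost little in a polar medium.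

Now we need an energy, and with it a convention: the level is ωB97M-V/def2-TZVP//B3LYP-D3(BJ)/ma-def2-SVP (with p functions on hydrogen) in a conductor-like polarizable continuum model of acetonitrile and the energies are given in electronic energy, unless something else is named; a barrier is counted from the separated molecules; the geometries were optimised in that medium too. For our saddle point the calculation gives a barrier in electronic energy above the separated molecules at ωB97M-V/def2-TZVP//B3LYP-D3(BJ)/ma-def2-SVP (with p functions on hydrogen) in a conductor-like polarizable continuum model of acetonitrile that comes to 16.2 kcal/mol. The blind forecast of 25.0 kcal/mol for the barrier in electronic energy above the separated molecules at ωB97M-V/def2-TZVP//B3LYP-D3(BJ)/ma-def2-SVP (with p functions on hydrogen) in a conductor-like polarizable continuum model of acetonitrile was 8.8 kcal/mol too high. Across the whole step we find a reaction energy of -12.6 kcal/mol in electronic energy between the separate, relaxed molecules of the two sides at ωB97M-V/def2-TZVP//B3LYP-D3(BJ)/ma-def2-SVP (with p functions on hydrogen) in a conductor-like polarizable continuum model of acetonitrile. On that quantity, the blind forecast of -8.0 kcal/mol for the reaction energy in electronic energy between the separate, relaxed molecules of the two sides at ωB97M-V/def2-TZVP//B3LYP-D3(BJ)/ma-def2-SVP (with p functions on hydrogen) in a conductor-like polarizable continuum model of acetonitrile was 4.6 kcal/mol too high.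

That was one way of quoting the barrier; let us walk through the kinds of energy. Zero-point energy is the vibrational energy that a molecule keeps even in its lowest state. With it included, going from electronic energy to electronic energy with zero-point energy at B3LYP-D3(BJ)/ma-def2-SVP (with p functions on hydrogen) in a conductor-like polarizable continuum model of acetonitrile moves the barrier, counted from the separated molecules, by 0.4 kcal/mol, which counts as about the same. One step on, going from electronic energy to enthalpy at B3LYP-D3(BJ)/ma-def2-SVP (with p functions on hydrogen) in a conductor-like polarizable continuum model of acetonitrile moves the barrier, counted from the separated molecules, by 0.2 kcal/mol, which counts as about the same. Free energy comes next: going from electronic energy to free energy (harmonic, 1 atm) at B3LYP-D3(BJ)/ma-def2-SVP (with p functions on hydrogen) in a conductor-like polarizable continuum model of acetonitrile raises the barrier, counted from the separated molecules, by 7.9 kcal/mol. If we treat the low modes differently, going from electronic energy to free energy (low modes after Grimme, 1 atm) at B3LYP-D3(BJ)/ma-def2-SVP (with p functions on hydrogen) in a conductor-like polarizable continuum model of acetonitrile raises the barrier, counted from the separated molecules, by 10.5 kcal/mol. Then the standard state: back with harmonic modes, the computed value is a barrier in free energy (harmonic, 1 M) above the separated molecules at ωB97M-V/def2-TZVP//B3LYP-D3(BJ)/ma-def2-SVP (with p functions on hydrogen) in a conductor-like polarizable continuum model of acetonitrile that comes to 22.3 kcal/mol.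

The other question is where we start counting. The two partners can first form a complex, and from there the same saddle point has a barrier in electronic energy above the complex of the two partners at ωB97M-V/def2-TZVP//B3LYP-D3(BJ)/ma-def2-SVP (with p functions on hydrogen) in a conductor-like polarizable continuum model of acetonitrile that comes to 19.5 kcal/mol. In free energy from that complex we obtain a barrier in free energy (harmonic, 1 M) above the complex of the two partners at ωB97M-V/def2-TZVP//B3LYP-D3(BJ)/ma-def2-SVP (with p functions on hydrogen) in a conductor-like polarizable continuum model of acetonitrile that comes to 18.5 kcal/mol. As for the distance between the two zeros at the level of the geometries, counted from the complex of the two partners the barrier in electronic energy at B3LYP-D3(BJ)/ma-def2-SVP (with p functions on hydrogen) in a conductor-like polarizable continuum model of acetonitrile is 2.6 kcal/mol higher than counted from the separated molecules. Keep basis-set superposition in mind: with a double-zeta basis, partners that sit close use each other's basis functions, so the complex and the saddle point both come out a few kcal/mol too low relative to the separated molecules.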